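`C[C@@H]1[C@@H](CO)[C@@H:9]2[N:2]=[N:4][C@@:7]1(C)[N:5]=[N:3]2`

C7 carries a methyl group and is bonded to a ring carbon bearing a second methyl group. C9 carries a hydrogen and is bonded to a ring carbon bearing a hydroxymethyl group. Three bridges run between C7 and C9: N4 and N2, joined by a double bond; N5 and N3, also joined by a double bond; and those two substituted ring carbons.

The reaction as drawn is `C[C@@H]1[C@@H](CO)[C@@H:9]2[N:2]=[N:4][C@@:7]1(C)[N:5]=[N:3]2>>C[C@@H]1[C@@H](CO)[CH:9]=[N:2][N:4]=[C:7]1C.[N:3]#[N:5]`.

As drawn, from left to right, this step is a retro-Diels-Alder loss of dinitrogen from the bicyclic adduct of an azine and an alkene.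

What changes between the two sides? C7-N5 and N3-C9 break, and N3 and N5 leave as dinitrogen, with N3-N5 rising to a triple bond. C7-N4 rises to a double bond, and so does C9-N2. N2-N4 drops to a single bond. A ring of six atoms remains.

How high is the saddle point between these two sides, and does one saddle point carry one number or several?

What follows is electronic energy at ωB97M-V/def2-TZVP on geometries from B3LYP-D3(BJ)/def2-SVP in the gas phase wherever nothing else is named, with each barrier counted from the reactant at its lowest located minimum. Begin with the bare electronic energy. The calculation gives the step a 14.3 kcal/mol barrier in electronic energy above the reactant at its lowest located minimum at ωB97M-V/def2-TZVP//B3LYP-D3(BJ)/def2-SVP in the gas phase.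

What does zero-point energy do to that figure? With it, the step has a 12.3 kcal/mol barrier in electronic energy with zero-point energy above the reactant at its lowest located minimum at ωB97M-V/def2-TZVP//B3LYP-D3(BJ)/def2-SVP in the gas phase.

And enthalpy? The next entry for the step is a 12.7 kcal/mol barrier in enthalpy above the reactant at its lowest located minimum at ωB97M-V/def2-TZVP//B3LYP-D3(BJ)/def2-SVP in the gas phase.

Free energy is the next kind to settle. Here the step has an 11.9 kcal/mol barrier in free energy (harmonic, 1 atm) above the reactant at its lowest located minimum at ωB97M-V/def2-TZVP//B3LYP-D3(BJ)/def2-SVP in the gas phase.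

How much hangs on the treatment of the low modes? The alternative treatment gives the step a 12.0 kcal/mol barrier in free energy (low modes after Grimme, 1 atm) above the reactant at its lowest located minimum at ωB97M-V/def2-TZVP//B3LYP-D3(BJ)/def2-SVP in the gas phase.

One choice remains open for a free energy. The standard state is the fixed reference concentration or pressure at which each species is counted in a free energy. What happens when the reference is a concentration? The step then shows an 11.9 kcal/mol barrier in free energy (harmonic, 1 M) above the reactant at its lowest located minimum at ωB97M-V/def2-TZVP//B3LYP-D3(BJ)/def2-SVP in the gas phase. Beside it stands a 12.0 kcal/mol barrier in free energy (low modes after Grimme, 1 M) above the reactant at its lowest located minimum at ωB97M-V/def2-TZVP//B3LYP-D3(BJ)/def2-SVP in the gas phase.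

From where is the barrier counted? The left side of the reaction holds one molecule. The path has a minimum at its reactant end, a starting point of its own. From there the step shows a 14.3 kcal/mol barrier in electronic energy above the minimum at the reactant end of the path at ωB97M-V/def2-TZVP//B3LYP-D3(BJ)/def2-SVP in the gas phase.

Where does the step lead? It has a -32.5 kcal/mol reaction energy in electronic energy between the minima at the two ends of the path at B3LYP-D3(BJ)/def2-SVP in the gas phase. It also has a -35.6 kcal/mol reaction energy in electronic energy between the minima at the two ends of the path at ωB97M-V/def2-TZVP//B3LYP-D3(BJ)/def2-SVP in the gas phase.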